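In `[H]/N=C(\C)N[CH:7]=[O:8]` the reacting atoms are those of a formyl group. C7 carries H7, is doubly bonded to O8, and is attached through a nitrogen that bears a hydrogen to an amidine carbon, which in turn holds a methyl group and an imine nitrogen. In the product `[H]/N=C(\C)[NH+]=[C-]O` the hydrogen sits on the oxygen. The full change is `[H]/N=C(\C)N[CH:7]=[O:8]>>[H]/N=C(\C)[NH+]=[C-:7][OH:8]`. C7-H7 breaks and O8-H7 forms, while C7-O8 drops to a single bond and the bond from C7 to nitrogen rises to a double bond. C7 is left with two neighbours and is drawn with a negative formal charge next to a positively charged nitrogen. H7, C7 and O8 make up a ring of three atoms at the transition state.

From these structures the forecaster reasoned that H7 would have to bridge C7 and O8 in a tight three-centred arrangement. It reasoned that the carbon-oxygen double bond would need to be taken apart and that a strong bond to hydrogen would have to be given up with no lone pair or catalyst to assist, though it was mistaken about the lone pair, since O8 and the nitrogen on C7 each have one to offer. On that reasoning a very costly shift was expected. The forecaster thought the neighbouring nitrogen would stabilize the divalent carbon, but it expected the product to remain above the amide in energy. The forecaster inferred that the transition state would therefore be late and product-like. The bond from carbon to hydrogen was expected to give way ahead of the making of the bond from oxygen to hydrogen. Since only one hydrogen moves, the forecaster expected a single continuous motion in one stage.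

Two conventions are needed to follow the path. For the energies, barriers are counted from the minimum at the reactant end of the path; unless something else is named they are given in electronic energy, in the gas phase, at B3LYP-D3(BJ)/def2-SVP. For the electronic description, the charges are IAO charges and the bond orders are of Wiberg's kind, in the IAO basis.

What matters near the reactant end is where H7 stands between its two partners, and the calculation gives that at 12% of the stretch of the path in which the bonds change the electronic energy at B3LYP-D3(BJ)/def2-SVP in the gas phase is 71.9 kcal/mol above the minimum at the reactant end of the path, with O8-H7 at 1.34 Å (bond order 0.15), C7-H7 at 1.18 Å (0.72).

The next question is where the summit lies. According to the calculation, the transition state comes at 30% of the stretch of the path in which the bonds change. The calculation gives for the summit a barrier of 75.9 kcal/mol in electronic energy above the minimum at the reactant end of the path at B3LYP-D3(BJ)/def2-SVP in the gas phase. On the same geometries it gives a barrier of 73.5 kcal/mol in electronic energy above the minimum at the reactant end of the path at ωB97M-V/def2-TZVP//B3LYP-D3(BJ)/def2-SVP in the gas phase. On the height, the blind forecast of 78.0 kcal/mol for the barrier in electronic energy above the minimum at the reactant end of the path at B3LYP-D3(BJ)/def2-SVP in the gas phase came out 2.1 kcal/mol too high. On the position of the summit, the blind forecast that the transition state would be late does not hold: judged by how far the bond changes have come, the transition state is early.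

How do the two bonds to H7 share the motion? The calculation finds that C7-H7 is half changed at 38% of the stretch of the path in which the bonds change, and that O8-H7 is half changed at 44% of that stretch. On the sequence, the blind forecast that C7-H7 would change before O8-H7 along the path has the numbers leaning in its favour: they put C7-H7 ahead, though not by enough on every measure for a firm call.

Beyond the summit the thing to watch is the hydrogen settling on O8 and what remains of its link to C7. Close to the product end the calculation gives that at 98% of the stretch of the path in which the bonds change the electronic energy at B3LYP-D3(BJ)/def2-SVP in the gas phase is 46.9 kcal/mol above the minimum at the reactant end of the path, with O8-H7 at 0.97 Å (bond order 0.79), C7-H7 at 1.62 Å (0.04).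

As to the overall form of the path, the blind forecast that the path would run in one stage holds: the path runs in one stage.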